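Same dipole in both reactions, and I fix it in my mind: `C/[N+:6]([CH2-:8])=[CH:1]/[C:3](C)=O`. N6 carries the formal plus charge, C8 the formal minus, and a carbonyl group sits on C1. That part I leave alone. The alkene is where the two reactions part. The methyl member takes `C[CH:2]=[CH2:5]`; the nitro member takes `O=[N+]([O-])[CH:2]=[CH2:5]`. The whole reactions as drawn are `C/[N+:6]([CH2-:8])=[CH:1]/[C:3](C)=O.C[CH:2]=[CH2:5]>>C[N:6]1[CH2:8][CH2:5][C@@H:2](C)[C@H:1]1[C:3](C)=O` and `C/[N+:6]([CH2-:8])=[CH:1]/[C:3](C)=O.O=[N+]([O-])[CH:2]=[CH2:5]>>C[N:6]1[CH2:8][CH2:5][C@@H:2]([N+](=O)[O-])[C@H:1]1[C:3](C)=O`.

I read off the bonds. C1-C2 forms. C8-C5 forms. C2-C5 drops to a single bond, and so does C1-N6. The one changed group stands on C2, an atom that gains a bond. Now my questions. What does this swap do to the barrier? How far has each new bond come at the transition state? What charge sits on C8? Where does each reaction end?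

The barrier comes first, and I fix the terms: the setting, unless another is named: electronic energy, ωB97M-V/def2-TZVP//B3LYP-D3(BJ)/def2-SVP, the gas phase, with a barrier measured from the separated molecules. Each member's transition state is the exo one; the endo paths are not compared here. Side by side, going from the methyl member to the nitro member lowers the barrier in electronic energy above the separated molecules at ωB97M-V/def2-TZVP//B3LYP-D3(BJ)/def2-SVP in the gas phase by 6.9 kcal/mol, from 6.0 kcal/mol to -0.9 kcal/mol.

Now the transition states, with one more convention: charges are IAO charges and bond orders are Wiberg bond orders in the IAO basis, at B3LYP-D3(BJ)/def2-SVP. I start at C2, where the group sits. Its new bond is C1-C2, and the partner bond is C8-C5. Which of these has come further in the methyl member? C8-C5 is further along than C1-C2 at the transition state of the methyl member. I ask the same of the nitro member. At the transition state of the nitro member, C8-C5 is further along than C1-C2.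

Next, both new bonds at once. How much of their change have they made? The mean share of their change in bond order that the two forming bonds have made at the transition state of the methyl member, 30%, is larger than that at the transition state of the nitro member, 23%. Where does that put each step on the path? The transition state is early in both members.

Then C8, the atom with the formal minus in the dipole. What charge does it carry at each transition state? The charge on C8 at the transition state of the methyl member, -0.18 e, is more positive than that at the transition state of the nitro member, -0.21 e. I look at C2 itself and at how evenly the two bonds change. The two members are about the same in the charge on C2 and the synchronicity, all at the transition state.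

Now the end of the step. Both products hold a new five-membered ring: `CC(=O)[C@@H]1[C@H](C)CCN1C` and `CC(=O)[C@@H]1[C@H]([N+](=O)[O-])CCN1C`. What energy separates each product from its starting molecules? The reaction energy in electronic energy between the separate, relaxed molecules of the two sides at ωB97M-V/def2-TZVP//B3LYP-D3(BJ)/def2-SVP in the gas phase for the methyl member, -56.1 kcal/mol, is higher than that for the nitro member, -58.1 kcal/mol.

I go back to the barrier once more, with the energies from the geometry calculation itself. The barrier in electronic energy above the separated molecules at B3LYP-D3(BJ)/def2-SVP in the gas phase for the methyl member, 0.9 kcal/mol, is higher than that for the nitro member, -7.4 kcal/mol.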